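Start with the groups around the reacting carbon, and read them off this reaction: `C[Si](C)(C)OC[C@:8]1([Cl:6])[N:9]=[N:7]1>>C[Si](C)(C)OC[C:8][Cl:6].[N:9]#[N:7]`. What sits on C8? Two groups: the chlorine Cl6 and a methylene carbon. What stands next to C8, one atom further out? That methylene carbon carries an oxygen, and the oxygen carries a silicon with three methyl groups on it, a trimethylsilyl group. So the oxygen stands two bonds from C8 and the silicon three bonds from it. What about the nitrogens? They carry no group at all: N9 is bonded to C8 and N7, and N7 is bonded to C8 and N9. Count the bonds at C8 and you get four: Cl6, the methylene carbon, N9 and N7. The reactant holds a three-membered ring. You will find no formal charge anywhere in the drawing, on either side of the arrow.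

As drawn, from left to right, this step is a loss of dinitrogen from a diazirine to a carbene.

Now walk through the bonds, as you would with a pencil in your hand. Which ones have to go? C8-N9 breaks, and C8-N7 breaks, in the same step. Both are drawn as single bonds in the reactant. Does any new bond form as drawn? None does. N9-N7 is a double bond in the reactant and a triple bond in the small product, `[N:9]#[N:7]`. One molecule goes in, and two come out. What remains of the reactant is the carbene `C[Si](C)(C)OC[C:8][Cl:6]`. There C8 has two neighbours left, where it had four: Cl6 stays on it, and so does the methylene carbon. And the chain beyond that carbon? The oxygen and the trimethylsilyl group come through as they were drawn, with no bond among them changing. So all the action lies at C8, N9 and N7. How far have C8-N9 and C8-N7 come at the saddle point of this step?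

Energies are electronic, at B3LYP-D3(BJ)/def2-SVP in the gas phase, counted from the minimum at the reactant end of the path; how far a bond has come means the share made of its change in Wiberg bond order between the path's two ends. The step has a barrier of 32.9 kcal/mol and a reaction energy of +9.9 kcal/mol. The saddle point in numbers: C8-N9 2.06 Å (bond order 0.50) and C8-N7 1.77 Å (bond order 0.63). At the saddle point the two breaking bonds have come 42% of their way on the mean; its class, 54 steps computed alike, has a median of 37%, with eight of ten from 31% to 42%: this step lies at the upper edge of that span, within a point of its end. Of these steps the half with a reaction energy of +2.2 kcal/mol or under has its saddle points at a median of 35%, the other half at 41%: in this class the bonds have come less far at the saddle points of the steps with the lower reaction energies; this step is of the half with the higher reaction energies. Beside two other classes computed alike, from the most downhill on, each with its median reaction energy and the median of how far the bonds have come at its saddle points: a 1,3-dipolar cycloaddition of a nitrone to an alkyne, 229 steps: -43.2 kcal/mol, 31%; a hetero-Diels-Alder reaction of a diene with a heterodienophile, 617 steps: -15.4 kcal/mol, 43%; this step's class, 54 steps: +2.2 kcal/mol, 37%. Within 6 points of the median of this step's class: there lie eight of ten or more of its steps, and so much a next step of the class has to allow for; less far the lower that next step's reaction energy. At the more reliable ωB97M-V/def2-TZVP the median reaction energy for this step's class would be about -3 kcal/mol in place of +2.2 kcal/mol, so over half of the steps counted for it are downhill, not uphill.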